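`c1ccc(O/[CH:1]=[CH:2]/[CH2:3][O:8][CH:9]=[CH2:7])cc1>>c1ccc(O[C@H:1]([CH2:7][CH:9]=[O:8])[CH:2]=[CH2:3])cc1`

`N#CC/[CH:1]=[CH:2]/[CH2:3][O:8][CH:9]=[CH2:7]>>N#CC[C@@H:1]([CH2:7][CH:9]=[O:8])[CH:2]=[CH2:3]`

As drawn, from left to right, either reaction is a Claisen-type [3,3]-sigmatropic rearrangement of an allyl vinyl or allyl aryl ether, sulfide or amine.

The two reactants differ at one place: the group on C1 is phenoxy in the phenoxy member and cyanomethyl in the cyanomethyl member. In the phenoxy member, an oxygen atom joins C1 to a benzene ring; in the cyanomethyl member, a methylene carbon joins C1 to a cyano group. The remainder of each reactant is identical: C1 is double-bonded to C2, C2 is bonded to the methylene carbon C3, C3 to the ether oxygen O8 and O8 to C9, and C9 is double-bonded to the terminal methylene carbon C7. These six atoms form the allyl vinyl ether core. In both members, C7-C1 forms and O8-C3 breaks. In the same step, C9-O8 and C3-C2 each rise to a double bond, while C7-C9 and C2-C1 each drop to a single bond. The changed group stands directly on C1, an atom of the new bond. Each product is an aldehyde: C9 carries a hydrogen and the double bond to O8, and C7 links C9 to C1. C1 bears the phenoxy or cyanomethyl group, a hydrogen, C7 and a vinyl group made up of C2 and C3.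

All barriers here are electronic energies in the gas phase; both levels use one set of geometries, optimised at B3LYP-D3(BJ)/def2-SVP; either member's barrier starts from the reactant at its lowest located minimum; two barriers that lie 1.0 kcal/mol or less apart count as too close to call.

At B3LYP/def2-SVP the calculation gives 30.8 kcal/mol for the phenoxy member and 33.0 kcal/mol for the cyanomethyl member; the phenoxy member's is the lower by 2.2 kcal/mol.

At B3LYP-D3(BJ)/def2-SVP, the phenoxy member has a barrier of 26.7 kcal/mol and the cyanomethyl member one of 29.4 kcal/mol: the two lie 2.7 kcal/mol apart, and the phenoxy member has the lower barrier.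

Between B3LYP/def2-SVP and B3LYP-D3(BJ)/def2-SVP the two barriers move by -4.1 kcal/mol (the phenoxy member) and -3.6 kcal/mol (the cyanomethyl member): the gap (the cyanomethyl member's barrier less the phenoxy member's) goes from +2.2 kcal/mol to +2.7 kcal/mol and so moves by 0.5 kcal/mol.

For the 1,500 pairs counted in this class, which 1,538 reactions make up, the sizes of the moves have these medians: 3.3 kcal/mol for a barrier, 0.5 kcal/mol for a gap; for eight of ten gaps the move is 1.0 kcal/mol or less; of the 877 pairs whose gap is called at B3LYP/def2-SVP, the order at B3LYP-D3(BJ)/def2-SVP is the same in 732, the reverse in none and too close to call in 145; the count takes in this pair too.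

If a further pair of this class is in question, take the gap at B3LYP/def2-SVP as the estimate of the gap at B3LYP-D3(BJ)/def2-SVP, usually to within 1.0 kcal/mol; a barrier by itself moves by 3.3 kcal/mol in the median, at least twice as far as a gap (0.5 kcal/mol); none of these numbers says how accurate either level is.

The gap of this pair moves by 0.5 kcal/mol, which lies within the 1.0 kcal/mol that covers eight cases of ten; the order of the two holds, with the phenoxy member the lower at B3LYP/def2-SVP as at B3LYP-D3(BJ)/def2-SVP.

How often such an estimate holds was counted on some computed cases of the class; for further cases it may hold less often.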